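A: Look at `O=[N+]([O-])[C:6](=[CH2:3])[CH2:9][CH2:4][C:2]([N+](=O)[O-])=[CH2:7]` as drawn. Each nitro group sits on an inner alkene carbon, one on C6 and one on C2. C3 and C7 are the methylene ends, and C9 and C4 are the two saturated carbons of the link.

B: Which bonds change?

A: C3-C7 forms and C9-C4 breaks. C3-C6 drops to a single bond, as does C2-C7. C6-C9 rises to a double bond, and C4-C2 likewise. The reacting atoms make a ring of six atoms at the transition state, in the boat shape.

B: And the product `C=C(CCC(=C)[N+](=O)[O-])[N+](=O)[O-]` is written like the reactant.

A: Yes, the same connectivity with the labels permuted. The forecaster reasoned that a degenerate rearrangement should leave no energy difference between the two sides. The forecaster argued that C6 and C2 would carry radical-like character at the transition state, and that the nitro groups would delocalise it onto their oxygens. It reasoned that this should pull a chair path below that of the unsubstituted diene. For the boat it expected a penalty from the eclipsed allyl fragments and from two nitro groups pushed to the same side. The forecaster thought the penalty would roughly cancel the gain from the nitro groups.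

B: What convention for the energies?

A: This one: unless something else is named, an energy here is an electronic energy at ωB97M-V/def2-TZVP on geometries from B3LYP-D3(BJ)/def2-SVP in the gas phase, and a barrier is counted from the reactant at its lowest located minimum. The calculation gives a reaction energy of 0.0 kcal/mol in electronic energy between the separate, relaxed molecules of the two sides at ωB97M-V/def2-TZVP//B3LYP-D3(BJ)/def2-SVP in the gas phase.

B: The blind forecast of 0.0 kcal/mol for the reaction energy in electronic energy between the separate, relaxed molecules of the two sides at ωB97M-V/def2-TZVP//B3LYP-D3(BJ)/def2-SVP in the gas phase came out exactly right, which counts as a hit. How high is the boat?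

A: The saddle point stands for a 44.4 kcal/mol barrier in electronic energy above the reactant at its lowest located minimum at ωB97M-V/def2-TZVP//B3LYP-D3(BJ)/def2-SVP in the gas phase. On that height, the blind forecast of 31.0 kcal/mol for the barrier in electronic energy above the reactant at its lowest located minimum at ωB97M-V/def2-TZVP//B3LYP-D3(BJ)/def2-SVP in the gas phase came out 13.4 kcal/mol too low.

B: What do other levels make of the same geometries?

A: Side by side, with the saddle point and the minima on both sides kept as optimised at B3LYP-D3(BJ)/def2-SVP, the barrier in electronic energy above the reactant at its lowest located minimum in the gas phase comes to 38.3 kcal/mol at B3LYP-D3(BJ)/def2-SVP, 40.1 kcal/mol at B3LYP/6-31G(d), 42.7 kcal/mol at M06-2X/6-311+G(d,p), 39.0 kcal/mol at PBE0-D3(BJ)/def2-TZVP and 44.4 kcal/mol at ωB97M-V/def2-TZVP.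

B: And each against the geometry's own level?

A: Going from B3LYP-D3(BJ)/def2-SVP to B3LYP/6-31G(d)//B3LYP-D3(BJ)/def2-SVP, in electronic energy in the gas phase, raises the barrier, counted from the reactant at its lowest located minimum, by 1.8 kcal/mol. Going from B3LYP-D3(BJ)/def2-SVP to M06-2X/6-311+G(d,p)//B3LYP-D3(BJ)/def2-SVP, in electronic energy in the gas phase, raises the barrier, counted from the reactant at its lowest located minimum, by 4.4 kcal/mol. Going from B3LYP-D3(BJ)/def2-SVP to PBE0-D3(BJ)/def2-TZVP//B3LYP-D3(BJ)/def2-SVP, in electronic energy in the gas phase, moves the barrier, counted from the reactant at its lowest located minimum, by 0.7 kcal/mol, which counts as about the same.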